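`N/[N:3]=[CH:8]/[C@H:4](N)[OH:6]`

C4 carries an amino group and the hydroxyl group of O6, and it stands next to C8, the carbon of a double bond to N3, which in turn carries a second amino group: `N/[N:3]=[CH:8]/[C@H:4](N)[OH:6]>>N[N:3]1[C@@H:8]([OH:6])[C@H:4]1N`. A carbon-nitrogen bond forms, a carbon-oxygen bond forms, a carbon-oxygen bond breaks and a carbon-nitrogen double bond becomes a single bond: this pattern the step shares with the other members of its class, steps that start from one molecule, all from a public data set, all recomputed alike. In the steps of one class the same bonds change and the same ones share an atom; the members have at most 9 non-hydrogen atoms. The reactant is a hydrazone with a hydroxyl-bearing and amino-bearing carbon attached to its C8 end. C8 has one hydrogen, and C4 has one hydrogen and a drawn configuration. Two pairs of atoms are each one atom apart in the reactant: O6 and C8 both sit on C4, and C4 and N3 both sit on C8. Each pair becomes bonded in this one step. C8-O6 forms and C4-O6 breaks, so the hydroxyl group passes from C4 to C8. C4-N3 forms, and C8-N3 drops to a single bond. At the saddle point, C4, O6, C8 and N3 make up a ring of four atoms. The product is an aziridine, whose new ring of three atoms is made of N3, C4 and C8, with an amino group on N3, an amino group on C4 and the hydroxyl group on C8, now a stereocentre as drawn. The geometries come from B3LYP-D3(BJ)/def2-SVP; the barriers, electronic energies in the gas phase, count from the minimum at the reactant end of the path. At B3LYP/def2-SVP this step's barrier is 55.8 kcal/mol, at B3LYP-D3(BJ)/def2-SVP 55.5 kcal/mol: a move by -0.3 kcal/mol. Among the 74 steps of its class computed alike the median move is -0.4 kcal/mol; between -1.6 kcal/mol and +0.2 kcal/mol lie eight of ten: this step lies inside that span. A small median move, -0.4 kcal/mol: the allowance is what to mind; what carries over to a next step computed alike is the barrier at B3LYP/def2-SVP plus the class's median, with an allowance of 1.2 kcal/mol, as an estimate of the barrier at B3LYP-D3(BJ)/def2-SVP: eight of ten or more of the counted steps lay inside. Taken as it is, this step's barrier at B3LYP/def2-SVP misses the one at B3LYP-D3(BJ)/def2-SVP by 0.3 kcal/mol; the sum with the median, 55.4 kcal/mol, is 0.1 kcal/mol off, within the allowance. This step is one of the 74 steps counted.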